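`C[O:2][CH:1](C)/[C:3](C)=[C:8](/C)N`

Notes to self on the methoxy shift. The bonds change in a ring of four atoms: C1, O2, C8 and C3. O2 is the methoxy oxygen, C1 is the carbon that carries it in the starting material, C3 is the alkene carbon next door, and C8 is the other alkene carbon, the one with the amino group and a methyl group.

Reactant is `C[O:2][CH:1](C)/[C:3](C)=[C:8](/C)N`, product is `C[O:2][C:8](C)(N)/[C:3](C)=[CH:1]/C`. Reading the two side by side: C1-O2 breaks, C8-O2 forms, C3-C8 drops to a single bond, and C1-C3 rises to a double bond. The methoxy group hops across the three-carbon unit, and the double bond moves the opposite way. In the product C8 holds the amino group, the methoxy group and a methyl group, and C1 has become an alkene carbon with one hydrogen.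

Questions to carry along the path. Does O2 let go of C1 while it takes hold of C8, or do the two events come one after the other? Where on the path does the top sit? How high is it?

Conventions, so I do not mix things up later: by bond order is meant the Wiberg bond order in the IAO basis. Also, the level is B3LYP-D3(BJ)/def2-SVP in the gas phase and the energies are given in electronic energy, unless something else is named; a barrier is counted from the minimum at the reactant end of the path.

Start at the reactant end and look at the two distances from O2, one to the carbon it is leaving and one to the carbon it is heading for. In the calculation, 1% into the stretch of the path in which the bonds change, the electronic energy at B3LYP-D3(BJ)/def2-SVP in the gas phase stands at 30.5 kcal/mol above the minimum at the reactant end of the path; C8-O2 is 2.56 Å long (bond order 0.03), C1-O2 is 1.59 Å long (0.83).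

Next thing to look for is the top of the profile. On its location, the transition state comes at 40% of the stretch of the path in which the bonds change. By the bond changes, judged by how far the bond changes have come, the transition state is central. For the height, the path's own level has a 51.3 kcal/mol barrier in electronic energy above the minimum at the reactant end of the path at B3LYP-D3(BJ)/def2-SVP in the gas phase. A single point on the same geometry comes out as a 55.5 kcal/mol barrier in electronic energy above the minimum at the reactant end of the path at ωB97M-V/def2-TZVP//B3LYP-D3(BJ)/def2-SVP in the gas phase.

Now go past the top toward the product side and check the same two distances from O2 again, along with the bond orders that go with them. Computed there, 75% into the stretch of the path in which the bonds change, the electronic energy at B3LYP-D3(BJ)/def2-SVP in the gas phase stands at 42.2 kcal/mol above the minimum at the reactant end of the path; C8-O2 is 1.98 Å long (bond order 0.48), C1-O2 is 2.48 Å long (0.09).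

That leaves the question of sequence for the two bonds to oxygen. Each bond has its own midpoint of change on the path. For the old bond, C1-O2 is half changed at 23% of the stretch of the path in which the bonds change. For the new bond, C8-O2 is half changed at 72% of that stretch. Is there any resting place between the two events? On the profile, the path has a single stage. As for the sequence itself, along the path C1-O2 changes before C8-O2.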